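`COC(=O)O[C@@H]1C[C@@:8]2(C)[N:1]=[CH:7][C@@H:3]1[N:9]=[N:2]2>>COC(=O)O[C@@H]1C[C:8](C)=[N:1][CH:7]=[CH:3]1.[N:9]#[N:2]`

`C[C@@:8]12CC[C@@H:3]([CH:7]=[N:1]1)[N:9]=[N:2]2>>C[C:8]1=[N:1][CH:7]=[CH:3]CC1.[N:9]#[N:2]`

The pair shown is made of two reactions of a single class: each time, from left to right as drawn, a retro-Diels-Alder loss of dinitrogen from the bridged adduct of an azine and an alkene or allene.

The methoxycarbonyloxy member and the hydrogen member share one bridged bicycle on the left-hand side and the same atoms lost from it. Bridgeheads C8 and C3 are joined there by three two-atom bridges: N2 and N9, N1 and C7, and two ring carbons. The right-hand side has two molecules: dinitrogen, made of N2 and N9, and a six-membered ring containing N1, C7, C3 and C8. Two bonds break, C8-N2 and N9-C3. N2-N9 rises to a triple bond. C8-N1 rises to a double bond, C3-C7 rises to a double bond, and C7-N1 drops to a single bond.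

The changed group stands on the ring carbon bonded to C3. In the methoxycarbonyloxy member that carbon bears the methoxycarbonyloxy group, attached through oxygen, on both sides of the reaction. In the hydrogen member the same carbon bears a hydrogen in its place. On each side this carbon is next to C3, and one methylene carbon separates it from C8.

Reactants and products keep the structures optimised at B3LYP-D3(BJ)/def2-SVP, where their harmonic frequencies are computed as well; two reaction energies within 1.0 kcal/mol of each other are too close to call; otherwise the more negative one is named as the lower; the reaction energies compared come from the single level B3LYP-D3(BJ)/def2-SVP, for the gas phase; for both members the reaction energy is taken between the separate, relaxed molecules of the two sides, right-hand side less left-hand side; a molecule's zero-point-corrected energy takes in, beside the electronic energy, the energy that its harmonic vibrations keep at absolute zero.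

The methoxycarbonyloxy member has a reaction energy of -33.5 kcal/mol in electronic energy, the hydrogen member one of -31.6 kcal/mol; the difference comes to 1.9 kcal/mol, and the lower value belongs to the methoxycarbonyloxy member.

In the zero-point-corrected energy the methoxycarbonyloxy member shows a reaction energy of -37.5 kcal/mol, the hydrogen member one of -35.7 kcal/mol; the methoxycarbonyloxy member's reaction energy is the lower of the two, by 1.8 kcal/mol.

The hydrogen member's reaction energy less the methoxycarbonyloxy member's equals the energy of an exchange on paper, in which the hydrogen member's reaction runs forwards and the methoxycarbonyloxy member's backwards.

Between electronic energy and the zero-point-corrected energy the shifts in reaction energy are -4.0 kcal/mol for the methoxycarbonyloxy member, -4.1 kcal/mol for the hydrogen member; with its sign, the difference is +1.9 kcal/mol before and +1.8 kcal/mol after the change, 0.1 kcal/mol apart.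

For 416 counted pairs from 385 reactions of the class, this change of the kind of energy shifts a reaction energy by 4.1 kcal/mol and the difference within a pair by 0.1 kcal/mol, median sizes; in eight pairs out of ten the difference changes by at most 0.2 kcal/mol; a lower member is named in electronic energy in 191 pairs; in the zero-point-corrected energy that member stays lower in 183, gives way in none, and the call is too close in 8; this pair was itself counted for the class.

If a pair is a new one of this class, carry the difference in electronic energy over unchanged; eight times out of ten the difference in the zero-point-corrected energy lies within 0.2 kcal/mol of that; the ranking is kept in 183 of 191 ranked pairs; one reaction energy alone shifts by 4.1 kcal/mol in the median, at least double the 0.1 kcal/mol of a difference; the counts compare one setting with the other and give no verdict on the harmonic treatment.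

For this pair the rule is off by 0.1 kcal/mol, a miss within the 0.2 kcal/mol that covers eight pairs in ten; the ranking is the same both times: the methoxycarbonyloxy member lies lower in electronic energy and in the zero-point-corrected energy.

How often such an estimate holds was counted on some computed cases of the class; for further cases it may hold less often.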